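How high is the barrier of the step `C[C:1](=[CH2:3])[CH:2]=[O:6].c1coc([CH:4]=[CH2:9])c1>>C[C:1]1=[CH:2][O:6][C@H:4](c2ccco2)[CH2:9][CH2:3]1`, how long are its two forming bonds at the transition state, and where on the path does that transition state stand?

The forecaster could see the structures, the bonds that change, the level and the medium, and it could see no number of the calculation. As drawn, from left to right, this step is a hetero-Diels-Alder reaction of a heterodiene with an alkene. Partner A is `[CH2:3]=[C:1](C)[CH:2]=[O:6]`, which bears C1, C2, C3 and O6, and partner B is `[CH2:9]=[CH:4]c1ccco1`, which bears C4 and C9. Two bonds form, C3-C9 and O6-C4, and the product carries a ring of six atoms: C1, C2, O6, C4, C9 and C3. In the drawn product C1-C2 rises to a double bond, and C3-C1, C2-O6 and C9-C4 each drop to a single bond.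

The forecaster reasoned that the carbonyl group would pull electron density out of partner A and that the furan ring would push density toward C9. It expected C9 to attack C3 and O6 to close onto C4, the carbon that the furan ring should stabilise as an incipient cation. The forecaster concluded that C3-C9 should be well advanced at the transition state and that O6-C4 should lag far behind. The forecaster reasoned that the furan ring would lower the barrier strongly and that the methyl group on C1 would raise it slightly. The forecaster guessed a figure for the barrier and one for each forming bond. The forecaster judged that the transition state would be central because the carbon-carbon bond should already be substantially formed.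

Turning to the energetics, the level is ωB97M-V/def2-TZVP//B3LYP-D3(BJ)/def2-SVP in the gas phase, the energies are given in electronic energy and a barrier is counted from the separated molecules, unless something else is named. Among the frontier orbitals of the separate partners, the gap from the HOMO of partner A to the LUMO of partner B at B3LYP-D3(BJ)/def2-SVP, 6.2 eV, is larger than the gap from the HOMO of partner B to the LUMO of partner A at B3LYP-D3(BJ)/def2-SVP, 4.0 eV. The step as a whole has a reaction energy that comes to -26.5 kcal/mol in electronic energy between the separate, relaxed molecules of the two sides at ωB97M-V/def2-TZVP//B3LYP-D3(BJ)/def2-SVP in the gas phase. Distortion and interaction are the next question. The 19.2 kcal/mol of electronic energy to distort partner A, the 10.1 kcal/mol of electronic energy to distort partner B and the electronic interaction energy of -14.3 kcal/mol between them add up to the barrier of 15.0 kcal/mol in electronic energy above the separated molecules at B3LYP-D3(BJ)/def2-SVP in the gas phase. The final figure for the climb is a 24.6 kcal/mol barrier in electronic energy above the separated molecules at ωB97M-V/def2-TZVP//B3LYP-D3(BJ)/def2-SVP in the gas phase. The blind forecast of 22.0 kcal/mol for the barrier in electronic energy above the separated molecules at ωB97M-V/def2-TZVP//B3LYP-D3(BJ)/def2-SVP in the gas phase lies 2.6 kcal/mol under the calculated value.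

The geometry comes next. The optimised structure has C3-C9 measuring 1.91 Å at the transition state. The forecast of 2.05 Å for C3-C9 is 0.14 Å longer than the calculated value and counts as a hit. The other new bond appears as O6-C4 measuring 2.56 Å. The forecast of 2.60 Å for O6-C4 is 0.04 Å longer than the calculated value and counts as a hit.

That leaves the position on the path. For this question, charges are IAO charges and bond orders are Wiberg bond orders in the IAO basis, at B3LYP-D3(BJ)/def2-SVP. The forming bonds stand at C3-C9 with a bond order of 0.55 at the transition state and O6-C4 with a bond order of 0.14. Within partner A the structure has C1-C2 with a bond order of 1.26, C3-C1 with a bond order of 1.35 and C2-O6 with a bond order of 1.62. Within partner B stands C9-C4 with a bond order of 1.39. C3-C9 has covered 54% of the way to its product bond order, and O6-C4 has covered 15% of the way to its product bond order. The two forming bonds have made 35% of their change in bond order on average. The same structure has a synchronicity of 0.43 at the transition state. The blind forecast that the transition state would be central does not hold: this is an early transition state.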